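Only hydrogen atoms and one methyl group sit on the reacting atoms of `[CH:2]#[N+:4][NH-:6].C[CH:3]=[O:7]>>C[C@@H:3]1[NH:6][N:4]=[CH:2][O:7]1`: one hydrogen on C2, one hydrogen on N6, and a methyl group and one hydrogen on C3, while N4 and O7 carry no substituent. The step drawn here, read from left to right, is a 1,3-dipolar cycloaddition of a nitrile imine to a carbonyl group.

What are the two molecules? The nitrile imine `[CH:2]#[N+:4][NH-:6]` is a chain of three atoms, C2, N4 and N6. A triple bond joins C2 to N4, and a single bond joins N4 to N6. N4 carries the formal positive charge and N6 the formal negative charge. The second molecule, `C[CH:3]=[O:7]`, is acetaldehyde, and its carbonyl group consists of C3 doubly bonded to O7.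

Which new bonds join the two molecules? Two bonds form. C2-O7 forms between the carbon end of the chain and the carbonyl oxygen, and N6-C3 forms between the nitrogen end of the chain and the carbonyl carbon. At the saddle point the reacting atoms C2, N4, N6, C3 and O7 form a ring of five atoms.

What happens to the bonds already present? C2-N4 drops to a double bond, and O7-C3 drops to a single bond. N4-N6 is drawn as a single bond on both sides of the arrow.

What is new in the product? The product `C[C@@H:3]1[NH:6][N:4]=[CH:2][O:7]1` is a ring of five atoms with no formal charges. C2 now bears O7 beside its hydrogen, N6 bears C3 beside its hydrogen, and C3 is a stereocentre, drawn in one configuration.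

Both barriers are electronic energies in the gas phase, counted from the separated molecules, on geometries from B3LYP-D3(BJ)/def2-SVP. At B3LYP/def2-SVP this step's barrier is 10.1 kcal/mol, at B3LYP-D3(BJ)/def2-SVP 5.9 kcal/mol: a move by -4.2 kcal/mol. The class's own record, 39 steps computed alike: a median move of -6.7 kcal/mol, eight of ten from -8.2 kcal/mol to -4.3 kcal/mol: this step lies over the upper end of that span. A next step of this class computed alike: its barrier at B3LYP/def2-SVP plus the class's median, give or take 2.4 kcal/mol, is what to expect at B3LYP-D3(BJ)/def2-SVP: it held in eight of ten or more of these steps. On this step itself 10.1 kcal/mol with the median added gives 3.4 kcal/mol, 2.5 kcal/mol from the 5.9 kcal/mol at B3LYP-D3(BJ)/def2-SVP: outside that allowance; with nothing added the two barriers lie 4.2 kcal/mol apart; this step is itself among the 39 steps counted.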